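The first thing I look at is what hangs on the atoms that react: `C[C:9]#[N+:1][O-:4].FC(F)(F)/[N:3]=[CH:5]/c1ccccc1>>C[C:9]1=[N:1][O:4][C@H:5](c2ccccc2)[N:3]1C(F)(F)F`. As drawn, from left to right, this step is a 1,3-dipolar cycloaddition of a nitrile oxide to an imine.

In `C[C:9]#[N+:1][O-:4]`, C9 carries a methyl group and is joined by a triple bond to N1, and N1 carries O4. The drawing puts a formal positive charge on N1 and a formal negative charge on O4. The reacting part of this molecule is the chain of three atoms C9, N1 and O4, with the methyl group on its carbon end and nothing further on its oxygen end. In `FC(F)(F)/[N:3]=[CH:5]/c1ccccc1`, the reacting part is the double bond N3-C5. N3 carries a trifluoromethyl group, and C5 carries a phenyl ring and one hydrogen.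

Each end of the chain finds its partner on the imine: C9 pairs with N3, and O4 pairs with C5. The new bond C9-N3 forms between the carbon with the methyl group and the nitrogen with the trifluoromethyl group. The new bond O4-C5 forms between the oxygen and the carbon with the phenyl ring. Two drawn bonds change as well: C9-N1 goes from a triple bond to a double bond, and N3-C5 drops to a single bond.

The product `C[C:9]1=[N:1][O:4][C@H:5](c2ccccc2)[N:3]1C(F)(F)F` has a new five-membered ring made of C9, N1, O4, C5 and N3, and its atoms carry formal charges nowhere. C9 now bears the methyl group and a double bond to N1, while C5 has become a stereocentre, drawn as one mirror form.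

B3LYP-D3(BJ)/def2-SVP, gas phase, for energies, geometries and harmonic frequencies alike; in this class two molecules meet at the saddle point, and both barriers count from the separated molecules. Vibrations keep half a quantum each even at absolute zero: the zero-point energy; its change on the way to the saddle point goes into the barrier. In electronic energy 6.6 kcal/mol, with zero-point energy 7.3 kcal/mol: this reaction's correction comes to +0.7 kcal/mol. In the 57 reactions counted for this class the median correction is +0.8 kcal/mol, four in five from +0.5 kcal/mol to +1.4 kcal/mol. What to try on a further reaction of the class: add 0.8 kcal/mol, allow a margin of 0.6 kcal/mol; at least four cases in five stayed inside that. Here: 6.6 kcal/mol plus 0.8 kcal/mol makes 7.4 kcal/mol, against 7.3 kcal/mol computed: 0.1 kcal/mol apart, inside the margin.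

How often such an estimate holds was counted on some computed cases of the class; for further cases it may hold less often.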